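The chloro member: `O=[C:8]=[CH:6]Cl.FC(F)(F)[CH:4]=[O:1]>>O=[C:8]1[C@H:6](Cl)[C@H:4](C(F)(F)F)[O:1]1`

The fluoro member: `O=[C:8]=[CH:6]F.FC(F)(F)[CH:4]=[O:1]>>O=[C:8]1[C@@H:6](F)[C@@H:4](C(F)(F)F)[O:1]1`

The pair shown is made of two reactions of a single class: each time, from left to right as drawn, a [2+2] cycloaddition of a ketene with a carbonyl compound to a beta-lactone.

One atom separates the two reactions: the chloro member has chlorine on C6, and the fluoro member has fluorine there. The left-hand side of each reaction holds two separate molecules. One is the ketene, in which C8 is doubly bonded to C6 and also to its own oxygen, while C6 carries one hydrogen and the chlorine or fluorine. The other is the aldehyde, in which C4 is doubly bonded to O1 and carries one hydrogen and the trifluoromethyl group. The right-hand side of each reaction holds one molecule, the beta-lactone, with a four-membered ring of C8, C6, C4 and O1. For both members, two bonds are present on the right that are absent on the left: C6-C4 and C8-O1. The C6-C8 double bond drops to a single bond, and the C4-O1 double bond does too. The changed atom sits directly on C6, one of the atoms whose bonds change. On the left it is on the end carbon of the ketene; on the right it is on a ring carbon joined to both C8 and C4.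

Lower means more negative or less positive, and a lower member is named only where the two differ by more than 1.0 kcal/mol; gas phase and electronic energy are common to the four reaction energies; the four numbers rest on the structures optimised at B3LYP-D3(BJ)/def2-SVP; right-hand side less left-hand side, taken between the separate, relaxed molecules of the two sides: that is either member's reaction energy.

At B3LYP/def2-SVP the chloro member shows a reaction energy of -35.7 kcal/mol, the fluoro member one of -44.5 kcal/mol; the fluoro member's reaction energy is the lower of the two, by 8.8 kcal/mol.

The chloro member has a reaction energy of -40.6 kcal/mol at B3LYP-D3(BJ)/def2-SVP, the fluoro member one of -48.4 kcal/mol: the fluoro member is lower in reaction energy by 7.8 kcal/mol.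

Subtracting the chloro member's reaction energy from the fluoro member's gives the energy of a formal exchange: the fluoro member's reaction forwards, the chloro member's backwards.

Between B3LYP/def2-SVP and B3LYP-D3(BJ)/def2-SVP the shifts in reaction energy are -4.9 kcal/mol for the chloro member, -3.9 kcal/mol for the fluoro member: the difference goes from -8.8 kcal/mol to -7.8 kcal/mol, a change of 1.0 kcal/mol.

From 357 reactions of this class 461 pairs were formed and counted: by size, reaction energies shift by 5.4 kcal/mol in the median and differences change by 0.9 kcal/mol; eight in ten differences change by no more than 1.5 kcal/mol; 396 pairs can be ranked at B3LYP/def2-SVP, and at B3LYP-D3(BJ)/def2-SVP the ranking is unchanged in 379, reversed in none and lost, as too close, in 17; the pairs counted for the class include this pair.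

If a further pair from the class is to be judged, the difference at B3LYP-D3(BJ)/def2-SVP can be put equal to the one at B3LYP/def2-SVP, a rule that is off by 1.5 kcal/mol or less eight times out of ten; the lower member stays the lower in 379 of 396 pairs that can be ranked; a difference changes by 0.9 kcal/mol in the median, a reaction energy on its own shifts by 5.4 kcal/mol: at least twice as much; the accuracy of either level is not what these counts test.

In this pair the difference changes by 1.0 kcal/mol, within the rule's 1.5 kcal/mol; the ranking is the same both times: the fluoro member lies lower at B3LYP/def2-SVP and at B3LYP-D3(BJ)/def2-SVP.

How often such an estimate holds was counted on some computed cases of the class; for further cases it may hold less often.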